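How far have the new bonds come at the saddle point of this step, and what does reaching it cost? The step as drawn runs `CC[C:4]#[N+:9][O-:6].FC(F)(F)Oc1ccc([C:2]#[N:3])cc1>>CC[c:4]1[n:9][o:6][c:2](-c2ccc(OC(F)(F)F)cc2)[n:3]1`. As drawn, from left to right, this step is a 1,3-dipolar cycloaddition of a nitrile oxide to a cyano group. Partner A is `CC[C:4]#[N+:9][O-:6]`, which bears C4, O6 and N9, and partner B is `[N:3]#[C:2]c1ccc(OC(F)(F)F)cc1`, which bears C2 and N3. In partner A, C4 carries an ethyl group and a triple bond to N9; N9 holds the formal positive charge, and O6, bonded to N9, holds the formal negative charge. In partner B, C2 is the carbon of the cyano group, triple-bonded to N3 and attached to a benzene ring that bears a trifluoromethoxy group at the para position. The product `CC[c:4]1[n:9][o:6][c:2](-c2ccc(OC(F)(F)F)cc2)[n:3]1` is drawn as a five-membered ring of C4, N9, O6, C2 and N3, with the ethyl group on C4 and the substituted benzene ring on C2. Two bonds form to close this ring: C4-N3 and O6-C2. How long are they at the saddle point, how far has each come, and do they arise along one stretch of the path or in separate stages? At the saddle point the reacting atoms form a ring of five, with lengths of 2.04 Å for C4-N3 and 2.25 Å for O6-C2 at the transition state. The finished ring has C4-N3 measuring 1.38 Å at the product end of the path and O6-C2 measuring 1.34 Å. Bond orders are Wiberg bond orders in the IAO basis and charges are IAO charges, at B3LYP-D3(BJ)/def2-SVP. The optimised saddle point carries a bond order of 0.31 for C4-N3 at the transition state and a bond order of 0.22 for O6-C2. C4-N3 has made 25% of its change in bond order, and O6-C2 has made 19% of its change in bond order. On average the two forming bonds stand at 22% of their change in bond order, and the saddle point is early. Within the partners, the same structure shows a bond order of 1.33 for N9-O6 at the transition state, a bond order of 2.14 for C4-N9 and a bond order of 2.54 for N3-C2. As for the course of the path, along the path the bonds change in one stage, with a synchronicity of 0.86 at the transition state. Does charge pass between the partners on the way up? The saddle point has a net charge of 0.02 e on partner A at the transition state and a net charge of -0.02 e on partner B at the transition state. How high, then, is this point? Unless something else is named, barriers are counted from the separated molecules and given in free energy (harmonic, 1 M), in the gas phase, at PBE0-D3(BJ)/def2-TZVP//B3LYP-D3(BJ)/def2-SVP. The climb comes out as a 22.7 kcal/mol barrier above the separated molecules, in free energy (harmonic, 1 M) at PBE0-D3(BJ)/def2-TZVP//B3LYP-D3(BJ)/def2-SVP in the gas phase. What does it cost, in electronic energy, to bend each partner into shape, and what does their contact return? In the calculation, the 21.7 kcal/mol of electronic energy to distort partner A, the 4.8 kcal/mol of electronic energy to distort partner B and the electronic interaction energy of -18.0 kcal/mol between them add up to the barrier of 8.5 kcal/mol in electronic energy above the separated molecules at B3LYP-D3(BJ)/def2-SVP in the gas phase. Where does the step end? The path closes with a -46.1 kcal/mol reaction energy between the separate, relaxed molecules of the two sides, in free energy (harmonic, 1 M) at PBE0-D3(BJ)/def2-TZVP//B3LYP-D3(BJ)/def2-SVP in the gas phase.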